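`F[C@@H:9]1[CH2:1][C:7](c2ccccc2)=[N:2]1`

Let us put the molecule on the board and read what sits where. C9 carries a fluorine atom and one hydrogen, C7 carries a phenyl group, and C1, a methylene carbon, stands between those two. N2 joins C9 on one side and C7 on the other, with a double bond to C7. The reactant is a four-membered ring with one carbon-nitrogen double bond in it. The reaction in front of us is `F[C@@H:9]1[CH2:1][C:7](c2ccccc2)=[N:2]1>>F/[CH:9]=[N:2]/[C:7](c1ccccc1)=[CH2:1]`.

As drawn, from left to right, this step is a four-electron ring opening of a 1-azetine.

Now we compare the two sides of the arrow, bond by bond. C1-C9 breaks. C1-C7 rises to a double bond, and C1 ends up as a terminal methylene on the carbon that bears the phenyl group. N2-C9 rises to a double bond, and C7-N2 drops to a single bond. On the right the four-membered ring is gone, and we have an open chain with the fluorine still on C9 and the phenyl group still on C7.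

We want numbers for this now. For the energies, unless something else is named, an energy here is an electronic energy at B3LYP-D3(BJ)/def2-SVP in the gas phase, and a barrier is counted from the minimum at the reactant end of the path. For the bonds, the charges are IAO charges and the bond orders are of Wiberg's kind, in the IAO basis.

Our eye goes to C1-C9, the bond between the methylene carbon and the carbon with the fluorine on it, and we hold on to it along the path. At 4% of the stretch of the path in which the bonds change the electronic energy at B3LYP-D3(BJ)/def2-SVP in the gas phase is 11.7 kcal/mol above the minimum at the reactant end of the path, with C1-C9 at 1.70 Å (bond order 0.91).

How many stages does this path have? The path has a single stage.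

Where on the stretch in which the bonds change does the transition state lie? The transition state comes at 40% of the stretch of the path in which the bonds change.

How does the transition state stand between the two ends? Judged by how far the bond changes have come, the transition state is central.

At which place is C1-C9 half changed? C1-C9 is half changed at 41% of the stretch of the path in which the bonds change.

How high is the climb to the transition state? The calculation gives a barrier of 27.6 kcal/mol in electronic energy above the minimum at the reactant end of the path at B3LYP-D3(BJ)/def2-SVP in the gas phase. Right beside it we set a barrier of 30.6 kcal/mol in electronic energy above the minimum at the reactant end of the path at ωB97M-V/def2-TZVP//B3LYP-D3(BJ)/def2-SVP in the gas phase.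

Now we look at C1-C9 at the transition state, with C1 and C9 on the board once more. At 40% of the stretch of the path in which the bonds change the electronic energy at B3LYP-D3(BJ)/def2-SVP in the gas phase is 27.6 kcal/mol above the minimum at the reactant end of the path, with C1-C9 at 2.08 Å (bond order 0.53).

The point at 40% of that stretch is not the path's end: its energy stands 34.2 kcal/mol above the minimum at the product end of the path. The calculation finds a reaction energy of -6.6 kcal/mol in electronic energy between the minima at the two ends of the path at B3LYP-D3(BJ)/def2-SVP in the gas phase.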